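`N/[N:1]=[C:6](\N)[C:7](=[O:9])[NH2:2]`

The bonds you have to make and break, N2-N1 and C7-N2, you can read from this reaction: `N/[N:1]=[C:6](\N)[C:7](=[O:9])[NH2:2]>>N[N:1]([C:6](N)=[C:7]=[O:9])[NH2:2]`. Sorted by what happens to the bonds, this step stands with steps that start from one molecule, from a public data set, recomputed alike, in which likewise a nitrogen-nitrogen bond forms, a carbon-nitrogen bond breaks, a carbon-carbon single bond becomes a double bond and a carbon-nitrogen double bond becomes a single bond. Membership goes by the changing bonds and by which of them share an atom, not by what else the molecule bears; the largest member has 9 non-hydrogen atoms. What is the reactant? It is one open-chain molecule built around C6. C6 carries an amino group, is double-bonded to N1 and is joined to C7. N1 bears an amino group of its own. C7 is the carbon of an amide group: it holds the carbonyl oxygen O9 and the nitrogen N2, and N2 bears two hydrogens. Where does N2 go? It leaves C7 for N1 with both of its hydrogens: C7-N2 breaks and N2-N1 forms. C6-N1 drops to a single bond, and C7-C6 rises to a double bond. What is new in the product? C7 now bears two neighbours, C6 and O9, as the carbon of a ketene that holds the oxygen, and N1 bears two amino groups beside its bond to C6. At the saddle point N1, N2, C6 and C7 form a ring of four atoms, and O9 lies outside it. Both barriers are electronic energies in the gas phase, counted from the minimum at the reactant end of the path, on geometries from B3LYP-D3(BJ)/def2-SVP. This step's barrier is 93.4 kcal/mol at M06-2X/def2-TZVP and 91.8 kcal/mol at ωB97M-V/def2-TZVP: it moves by -1.6 kcal/mol. The 67 steps of its class computed alike show -1.4 kcal/mol in the median for that change, eight of ten between -2.2 kcal/mol and -0.8 kcal/mol: this step lies inside that span. For a next step computed alike expect the barrier at ωB97M-V/def2-TZVP within 0.8 kcal/mol of its barrier at M06-2X/def2-TZVP plus the class's median: in the class itself that held for eight of ten or more of the steps. With nothing added this step's barriers at M06-2X/def2-TZVP and at ωB97M-V/def2-TZVP lie 1.6 kcal/mol apart; with the median added the sum reads 92.0 kcal/mol and misses by 0.2 kcal/mol: within the allowance. This step is one of the 67 steps counted.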